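`CC(C)[C:7]1=[C:5](C)[CH2:6]N(C)[CH2:8]1>>CC(C)[c:7]1[c:5](C)[cH:6]n(C)[cH:8]1.[H][H]`

`CN1[CH2:8][C:7](c2ccc([N+](=O)[O-])cc2)=[C:5](C)[CH2:6]1>>Cn1[cH:8][c:7](-c2ccc([N+](=O)[O-])cc2)[c:5](C)[cH:6]1.[H][H]`

Taken from left to right as drawn, each of the two reactions is a loss of dihydrogen from a five-membered ring (a 1,4-elimination across the ring).

The single change between the two structures is the group on C7: the isopropyl member carries an isopropyl group there, and the 4-nitrophenyl member a 4-nitrophenyl group. On the left-hand side of each reaction stands one molecule, a five-membered ring that runs from C7 through C5, C6 and the nitrogen atom to C8 and closes back on C7. C6 and C8 are the two methylene carbons beside the nitrogen atom, C6 bearing H6 and C8 bearing H8, and C7 and C5 share the double bond of the ring. On the right-hand side of each reaction stand two molecules: a pyrrole built on the same five ring atoms, and dihydrogen. The same bonds change in both members. The right-hand side has the new bond H8-H6, and H8-C8 and C6-H6 are gone. As drawn, C8-C7 gains double-bond character, C5-C6 gains double-bond character, and C7-C5 drops to a single bond. On both sides the changed group is bonded to C7, an atom of C8-C7 and C7-C5, and C7 stands next to C8. C5 lies between C7 and C6. The nitro group of the 4-nitrophenyl member lies further off, on the benzene ring carbon opposite the one bonded to C7.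

Two reaction energies within 1.0 kcal/mol of each other are too close to call; otherwise the more negative one is named as the lower; right-hand side less left-hand side, taken between the separate, relaxed molecules of the two sides: that is either member's reaction energy; neither the kind of energy nor the level changes: each number is an electronic reaction energy at B3LYP-D3(BJ)/def2-SVP; in the solvent model no structure is relaxed again: reactants and products stand as optimised in the gas phase.

The isopropyl member's reaction energy in the gas phase amounts to 6.8 kcal/mol, the 4-nitrophenyl member's to 5.0 kcal/mol; the 4-nitrophenyl member's reaction energy is the lower of the two, by 1.8 kcal/mol.

In a conductor-like polarizable continuum model of acetonitrile the reaction energy of the isopropyl member is 5.3 kcal/mol and that of the 4-nitrophenyl member 3.1 kcal/mol: a difference of 2.2 kcal/mol, and the 4-nitrophenyl member lies lower.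

The difference, the 4-nitrophenyl member's reaction energy less the isopropyl member's, is itself a reaction energy: that of a formal exchange, the 4-nitrophenyl member's reaction run forwards and the isopropyl member's run backwards.

The isopropyl member's reaction energy shifts by -1.5 kcal/mol between the gas phase and the conductor-like model of acetonitrile; the 4-nitrophenyl member's shifts by -1.9 kcal/mol; the difference was -1.8 kcal/mol and becomes -2.2 kcal/mol: a change of 0.4 kcal/mol.

For 247 counted pairs from 215 reactions of the class, 0.2 kcal/mol is the median size of a difference's change, 1.1 kcal/mol that of a reaction energy's shift; in eight pairs out of ten the change is 0.4 kcal/mol or less; a lower member can be named in the gas phase in 97 pairs: in the conductor-like model of acetonitrile the same member is lower in 90, the other in none, and the call is too close in 7; the pairs counted for the class include this pair.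

Looking ahead to the next pair of this class, take the difference as it stands in the gas phase and use that value in the conductor-like model of acetonitrile: eight pairs out of ten stay within 0.4 kcal/mol; the lower member stays the lower in 90 of 97 pairs that can be ranked; for a single reaction energy the median shift is 1.1 kcal/mol: at least twice a difference's 0.2 kcal/mol; the counts compare one setting with the other and give no verdict on the continuum model.

This pair: a change of 0.4 kcal/mol in the difference, within the 0.4 kcal/mol that covers eight pairs in ten; the ranking is the same both times: the 4-nitrophenyl member lies lower in the gas phase and in the conductor-like model of acetonitrile.

How often such an estimate holds was counted on some computed cases of the class; for further cases it may hold less often.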